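`C[C:1](C)=[S+:4][O-:6].FC(F)(F)[C:9]#[C:5]C(F)(F)F`

Come and look at today's case with me. Five atoms stand in a ring at the saddle point of this step, C1, S4, O6, C5 and C9, and you can find all five in the reaction as drawn: `C[C:1](C)=[S+:4][O-:6].FC(F)(F)[C:9]#[C:5]C(F)(F)F>>C[C:1]1(C)[S:4][O:6][C:5](C(F)(F)F)=[C:9]1C(F)(F)F`.

As drawn, from left to right, this step is a 1,3-dipolar cycloaddition of a sulfine (a thiocarbonyl oxide) to an alkyne.

What does the sulfine bring? Read `C[C:1](C)=[S+:4][O-:6]` along its backbone and you meet three atoms in a row: C1, S4 and O6. C1 bears two methyl groups and is double-bonded to S4. S4 carries the formal positive charge. O6 is bonded to S4 alone and carries the formal negative charge.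

And the alkyne? In `FC(F)(F)[C:9]#[C:5]C(F)(F)F`, C5 and C9 share a triple bond, and each of these two carbons bears one trifluoromethyl group. Each alkyne carbon carries that one group, so only the labels C5 and C9 tell the two apart as drawn. Neither partner has a hydrogen on any of the five atoms you are following.

Now compare the two sides of the arrow. Which new bonds do you need? There are two. C1-C9 forms between the methyl-bearing carbon of the sulfine and one alkyne carbon. O6-C5 forms between the oxygen of the sulfine and the other alkyne carbon.

What becomes of the bonds already there? C1-S4 drops to a single bond. The triple bond C9-C5 is drawn as a double bond in the product. S4-O6 is drawn as a single bond on both sides of the arrow, and the formal charges on S4 and O6 are gone from the product. No bond in the drawing breaks outright.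

What do you get? The product `C[C:1]1(C)[S:4][O:6][C:5](C(F)(F)F)=[C:9]1C(F)(F)F` is a five-membered ring that holds a sulfur and an oxygen bonded to each other. Walk round it from C1. C1 has its two methyl groups and four single bonds, the other two going to S4 and C9. S4 and O6 carry no groups at all. O6 links S4 to C5, and C5 and C9 each keep their trifluoromethyl group on either end of the double bond.

So how far have the two new bonds come when the path crosses its saddle point?

How far a bond has come means the share that it has made of its change in Wiberg bond order between the path's two ends; energies are electronic, at B3LYP-D3(BJ)/def2-SVP, in the gas phase, counted from the complex of the two partners. This step's barrier is 14.9 kcal/mol and its reaction energy -55.6 kcal/mol. The saddle point in numbers: C1-C9 2.44 Å (bond order 0.24) and O6-C5 1.96 Å (bond order 0.38). On the mean the two forming bonds have come 29% of their way at the saddle point; the 405 steps of its class computed alike show a median of 30%, eight of ten between 28% and 31%: this step lies at the lower edge of that span, within a point of its end. Up to a reaction energy of -57.5 kcal/mol, their median, these steps make up the more downhill half, with saddle points at a median of 29%; the other half at 30%: within a point of each other: in this class the two halves do not part; this step is of the less downhill half. Its class beside two others computed alike, in the order of their median reaction energies; each gives that median and the median of how far the bonds have come at the saddle points: this step's class, 405 steps: -57.5 kcal/mol, 30%; a [2+2] cycloaddition of a ketene with an alkene to a cyclobutanone, 53 steps: -28.4 kcal/mol, 41%; a [1,7]-sigmatropic hydrogen shift, 67 steps: -3.7 kcal/mol, 49%. On a next step of this step's class allow for 2 points to either side of the class's median: eight of ten or more of its steps lie within that. A basis as small as def2-SVP describes oxidised sulfur poorly. With the geometries unchanged, a better level, ωB97M-V/def2-TZVP, gives this step a barrier of 21.0 kcal/mol and a reaction energy of -48.2 kcal/mol. At ωB97M-V/def2-TZVP the median reaction energy for this step's class would be about -50 kcal/mol in place of -57.5 kcal/mol.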